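Student: In `CC(C)(C)C(=O)CO`, two hydrogens have to move to give `CC(C)(C)C(O)C=O`; how does that run, and how high is the climb?

Let us start with what the drawing shows. The whole reaction with its labels is `CC(C)(C)[C:3](=[O:7])[CH2:8][OH:1]>>CC(C)(C)[CH:3]([OH:7])[CH:8]=[O:1]`. C3 is the carbonyl carbon of a ketone. It bears a tert-butyl group on one side and the carbon C8 on the other, and it is doubly bonded to O7. C8 carries the hydroxyl oxygen O1, and O1 carries H1. C8 also carries H8, the hydrogen that will move. No bond of the carbon skeleton is touched. Four bonds to hydrogen are involved: O1-H1 breaks and O7-H1 forms, while C8-H8 breaks and C3-H8 forms. In the drawn structures C3-O7 drops to a single bond, and C8-O1 rises to a double bond. The reacting atoms form a ring of six atoms at the transition state.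

What would one expect from these structures alone? A forecaster who saw no number reasoned that passing H1 between two oxygens should be cheap. It reasoned that passing H8 between two carbons in a neutral molecule with no catalyst should be costly. The forecaster expected O1-H1 to give way before C8-H8, and it thought that the negative character building on O1 would then push H8 across. The forecaster pictured two stages through one saddle point. It also held that the tert-butyl group would stabilise the ketone more than the aldehyde, so the transition state should be late. The forecaster argued that such uncatalysed shifts should carry large barriers, and it expected this one to lie high among them.

Now we walk the path from the reactant end. Two conventions before any number. On energies, what follows is electronic energy at B3LYP-D3(BJ)/def2-SVP in the gas phase wherever nothing else is named, with each barrier counted from the minimum at the reactant end of the path. On the bonds, the bond orders are of Wiberg's kind, in the IAO basis and the charges are IAO charges.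

Look at the start of the stretch, and there at the distance from H1 to O7 and from H8 to C3: 3% into the stretch of the path in which the bonds change, the electronic energy at B3LYP-D3(BJ)/def2-SVP in the gas phase stands at 7.5 kcal/mol above the minimum at the reactant end of the path; C3-H8 is 1.94 Å long (bond order 0.03), O7-H1 is 1.63 Å long (0.12), C8-H8 is 1.13 Å long (0.87), O1-H1 is 1.00 Å long (0.74).

Where does the top of the path lie? The calculation finds that the transition state comes at 47% of the stretch of the path in which the bonds change. On that position, the blind forecast that the transition state would be late does not hold: judged by how far the bond changes have come, the transition state is central.

How high is it? For the climb the calculation gives a barrier of 41.6 kcal/mol in electronic energy above the minimum at the reactant end of the path at B3LYP-D3(BJ)/def2-SVP in the gas phase. A single-point energy on the same geometry gives a barrier of 43.5 kcal/mol in electronic energy above the minimum at the reactant end of the path at ωB97M-V/def2-TZVP//B3LYP-D3(BJ)/def2-SVP in the gas phase. As for the height, the blind forecast of 55.0 kcal/mol for the barrier in electronic energy above the minimum at the reactant end of the path at B3LYP-D3(BJ)/def2-SVP in the gas phase came out 13.4 kcal/mol too high.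

Do the four bonds to hydrogen change as one or in sequence? For the two bonds of H1 the calculation finds that along the path O1-H1 and O7-H1 change together. For H1 against H8, the blind forecast that O1-H1 would change before C8-H8 along the path holds: along the path O1-H1 changes before C8-H8. At the saddle point itself, at the transition state, O1-H1 is further along than C8-H8. On the number of stages, the blind forecast that the path would run in two stages does not hold: the path has a single stage.

What remains is the product side. Look again at both hydrogens, and at which of the two partners each one now stands near: 72% into the stretch of the path in which the bonds change, the electronic energy at B3LYP-D3(BJ)/def2-SVP in the gas phase stands at 30.0 kcal/mol above the minimum at the reactant end of the path; C3-H8 is 1.28 Å long (bond order 0.64), O7-H1 is 1.00 Å long (0.73), C8-H8 is 1.56 Å long (0.19), O1-H1 is 1.68 Å long (0.13).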